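`Fc1ccccc1-c1cccc([C:1]2=[CH:9][C:5](=[O:2])[C:4](=[O:7])[O:8]2)c1`

The bonds to settle are O8-C4 and C4-C5 in `Fc1ccccc1-c1cccc([C:1]2=[CH:9][C:5](=[O:2])[C:4](=[O:7])[O:8]2)c1>>Fc1ccccc1-c1cccc([C:1]([CH:9]=[C:5]=[O:2])=[O:8])c1.[C-:4]#[O+:7]`. The step drawn here, read from left to right, is a loss of carbon monoxide from a furan-2,3-dione to an alpha-oxoketene.

The starting material is a five-membered ring of four carbons and one oxygen, with two carbonyl groups side by side and one ring double bond. C4 is the carbonyl carbon joined to the ring oxygen O8, and O7 is its carbonyl oxygen. C5 is the neighbouring ketone carbon, with O2 as its oxygen. C9 carries the one ring hydrogen and is double-bonded to C1. C1 is bonded to O8 and carries an aryl substituent. That substituent is a phenyl ring with a second ring at its meta position, and the second ring has a fluorine ortho to the bond between the two rings.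

O8-C4 breaks and C4-C5 breaks, so C4 leaves with O7 as a free molecule, carbon monoxide. It is drawn with a triple bond between C4 and O7, a formal minus charge on carbon and a formal plus charge on oxygen. No bond forms between atoms that were apart: each new double bond lies between atoms already joined. O8-C1 rises to a double bond, and C1 becomes the carbonyl carbon of an aryl ketone. C9-C1 drops to a single bond. C5-C9 rises to a double bond, which gives C5 two double bonds, to C9 and to O2, as the ketene carbon of the open-chain product.

By reaction energy is meant the difference between the separate, relaxed molecules of the two sides; the geometries come from B3LYP-D3(BJ)/def2-SVP and stay the same at both levels; the comparison is of electronic energies in the gas phase. The reaction energy of this step is 19.4 kcal/mol at B3LYP/def2-SVP, 22.4 kcal/mol at B3LYP-D3(BJ)/def2-SVP; the shift is +3.0 kcal/mol. Within the class, over 350 counted steps, the same change of level shifts the reaction energy by +3.0 kcal/mol in the median, by +2.6 kcal/mol to +3.2 kcal/mol in eight of ten; this step is among those counted and lies inside that span. With a further step of this class in hand, its reaction energy at B3LYP/def2-SVP plus 3.0 kcal/mol stands for the one at B3LYP-D3(BJ)/def2-SVP, with a margin of 0.4 kcal/mol, that span's farthest reach from its median; such a margin covers the move from one level to the other and says nothing of the error left at the second. On this step 19.4 kcal/mol plus 3.0 kcal/mol gives 22.4 kcal/mol, which is the value computed at B3LYP-D3(BJ)/def2-SVP to the tenth. On the same geometries the more reliable ωB97M-V/def2-TZVP gives this step a reaction energy of +14.4 kcal/mol.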